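In `O=C1CC[N+:3](=[CH2:7])[N-:4]1.COC(=O)O[CH:1]=[CH2:9]>>COC(=O)O[C@H:1]1[N:4]2C(=O)CC[N:3]2[CH2:7][CH2:9]1`, the ring on the left holds five atoms: N3, N4, a carbonyl carbon and two methylene carbons. N4 carries the negative formal charge and is bonded to the carbonyl carbon; N3 carries the positive formal charge and a double bond to the methylene carbon C7. On the alkene, C1 bears the oxygen of the methoxycarbonyloxy group, and C9 is the unsubstituted methylene end. The step drawn here, read from left to right, is a 1,3-dipolar cycloaddition of an azomethine imine to an alkene. C7-C9 and N4-C1 are the two bonds that form, C7-N3 drops to a single bond, and C9-C1 drops to a single bond. The product holds a second five-membered ring, made of C1, N4, N3, C7 and C9. The saddle point of this step, endo in shape, and the minima on both sides were optimised at B3LYP-D3(BJ)/def2-SVP; every other level here is a single point on those geometries. How high is the barrier at each level, and how far does the number differ from one level to the next? How much energy does each level assign to the reaction?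

One convention comes before any number: here the level is B3LYP-D3(BJ)/def2-SVP in the gas phase, energies are told in electronic energy and a barrier is measured from the separated molecules, save where something else is named. Two of the other levels keep the basis set of the geometry's own level, and they come first. Set against B3LYP-D3(BJ)/def2-SVP, B3LYP/def2-SVP//B3LYP-D3(BJ)/def2-SVP raises the barrier, counted from the separated molecules, by 10.6 kcal/mol; both barriers are in electronic energy in the gas phase. Set against B3LYP-D3(BJ)/def2-SVP, PBE0-D3(BJ)/def2-SVP//B3LYP-D3(BJ)/def2-SVP moves the barrier, counted from the separated molecules, by 0.9 kcal/mol: the two values count as about the same; both barriers are in electronic energy in the gas phase. The remaining two levels differ from the geometry's own level in functional and basis set alike. Set against B3LYP-D3(BJ)/def2-SVP, M06-2X/def2-TZVP//B3LYP-D3(BJ)/def2-SVP raises the barrier, counted from the separated molecules, by 8.1 kcal/mol; both barriers are in electronic energy in the gas phase. Set against B3LYP-D3(BJ)/def2-SVP, ωB97X-D/6-311+G(d,p)//B3LYP-D3(BJ)/def2-SVP raises the barrier, counted from the separated molecules, by 6.1 kcal/mol; both barriers are in electronic energy in the gas phase.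

Now the barriers themselves, in the same order of levels, with the geometry's own level at the head. The computed step has a 2.1 kcal/mol barrier at B3LYP-D3(BJ)/def2-SVP in the gas phase, in electronic energy, above the separated molecules. Next comes a 12.7 kcal/mol barrier at B3LYP/def2-SVP//B3LYP-D3(BJ)/def2-SVP in the gas phase, in electronic energy, above the separated molecules. Then stand a 1.2 kcal/mol barrier at PBE0-D3(BJ)/def2-SVP//B3LYP-D3(BJ)/def2-SVP in the gas phase, in electronic energy, above the separated molecules and a 13.0 kcal/mol barrier at PBE0-D3(BJ)/def2-SVP//B3LYP-D3(BJ)/def2-SVP in the gas phase, in electronic energy, above the complex of the two partners. One caution: in a basis of this size each partner borrows the other's basis functions once the two are close, which lowers the complex and the transition state by a few kcal/mol against the separated molecules (basis-set superposition). Two levels remain. The saddle point carries a 10.2 kcal/mol barrier at M06-2X/def2-TZVP//B3LYP-D3(BJ)/def2-SVP in the gas phase, in electronic energy, above the separated molecules. The order closes with an 8.2 kcal/mol barrier at ωB97X-D/6-311+G(d,p)//B3LYP-D3(BJ)/def2-SVP in the gas phase, in electronic energy, above the separated molecules.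

Now the reaction energies, in the same order. For the whole step the calculation gives a -45.5 kcal/mol reaction energy at B3LYP-D3(BJ)/def2-SVP in the gas phase, in electronic energy, between the separate, relaxed molecules of the two sides. Next comes a -38.0 kcal/mol reaction energy at B3LYP/def2-SVP//B3LYP-D3(BJ)/def2-SVP in the gas phase, in electronic energy, between the separate, relaxed molecules of the two sides. The third value in the order is a -54.3 kcal/mol reaction energy at PBE0-D3(BJ)/def2-SVP//B3LYP-D3(BJ)/def2-SVP in the gas phase, in electronic energy, between the separate, relaxed molecules of the two sides. Then comes a -44.0 kcal/mol reaction energy at M06-2X/def2-TZVP//B3LYP-D3(BJ)/def2-SVP in the gas phase, in electronic energy, between the separate, relaxed molecules of the two sides. The last value is a -48.1 kcal/mol reaction energy at ωB97X-D/6-311+G(d,p)//B3LYP-D3(BJ)/def2-SVP in the gas phase, in electronic energy, between the separate, relaxed molecules of the two sides.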